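As drawn, the dipole is the same ring in both reactions: `O=C1CC[N+:8](=[CH2:2])[N-:7]1`. Its methylene carbon C2 sits on the positive nitrogen N8, and the negative nitrogen N7 stands next to the ring carbonyl. One partner is the alkene `CN(C)C(=O)[CH:5]=[CH2:3]`, the other is the alkene `CC(C)O[CH:5]=[CH2:3]`. The one change is the group on C5: a dimethylcarbamoyl group, joined through its carbonyl carbon, or an isopropoxy group, joined through oxygen. The first reaction reads `O=C1CC[N+:8](=[CH2:2])[N-:7]1.CN(C)C(=O)[CH:5]=[CH2:3]>>CN(C)C(=O)[C@@H:5]1[CH2:2][N:8]2CCC(=O)[N:7]2[CH2:3]1`, and the second reads `O=C1CC[N+:8](=[CH2:2])[N-:7]1.CC(C)O[CH:5]=[CH2:3]>>CC(C)O[C@H:5]1[CH2:2][N:8]2CCC(=O)[N:7]2[CH2:3]1`. C2-C5 and N7-C3 are the two bonds that form, while C2-N8 and C5-C3 each drop to a single bond. So the changed group sits directly on a reacting atom, C5, which gains a bond to C2. Its neighbour C3 carries hydrogens alone and gains the bond to N7.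

From these drawings the forecaster reasoned that C2 would be the electrophilic end of the dipole and that N7 would be the nucleophilic end. It reasoned that the amide carbonyl would pull electron density out of the alkene and make C3 the natural place for N7 to attack. In the isopropoxy partner the forecaster expected an electron-rich alkene whose C3 would itself be nucleophilic. N7 would then meet C3 as one nucleophilic end meeting another, and the forecaster judged that pairing to be mismatched. The forecaster concluded that the dimethylcarbamoyl member should have the lower barrier, and it guessed a figure for the gap.

The setting, unless another is named: electronic energy, ωB97M-V/def2-TZVP//B3LYP-D3(BJ)/def2-SVP, the gas phase, with a barrier measured from the separated molecules. Each member's transition state is the exo one; the endo paths are not compared here. On the order of the two members: the blind forecast that the dimethylcarbamoyl member would have the lower barrier holds: the barrier in electronic energy above the separated molecules at ωB97M-V/def2-TZVP//B3LYP-D3(BJ)/def2-SVP in the gas phase for the isopropoxy member, 15.7 kcal/mol, is higher than that for the dimethylcarbamoyl member, 7.6 kcal/mol. The blind forecast of 4.0 kcal/mol for the gap by which the dimethylcarbamoyl member would lie below the other, both barriers taken in electronic energy above the separated molecules at ωB97M-V/def2-TZVP//B3LYP-D3(BJ)/def2-SVP in the gas phase, came out 4.1 kcal/mol too small. Going from the dimethylcarbamoyl group to the isopropoxy group on C5, the barrier in electronic energy above the separated molecules at ωB97M-V/def2-TZVP//B3LYP-D3(BJ)/def2-SVP in the gas phase of the isopropoxy member lies 8.1 kcal/mol above that of the dimethylcarbamoyl member. For a second look, the barrier in electronic energy above the separated molecules at B3LYP-D3(BJ)/def2-SVP in the gas phase for the dimethylcarbamoyl member, 3.5 kcal/mol, is lower than that for the isopropoxy member, 11.0 kcal/mol.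

Now to each transition state. The bond orders are of Wiberg's kind, in the IAO basis and the charges are IAO charges, at B3LYP-D3(BJ)/def2-SVP. The two members are about the same in the mean share of their change in bond order that the two forming bonds have made, the charge on N7 and the synchronicity, all at the transition state.

The changed group stands on C5, so the charges are the place to look next. The charge on C5 at the transition state of the dimethylcarbamoyl member, -0.22 e, is more negative than that at the transition state of the isopropoxy member, 0.03 e. The other alkene carbon is C3, the atom that N7 reaches. The charge on C3 at the transition state of the isopropoxy member, -0.28 e, is more negative than that at the transition state of the dimethylcarbamoyl member, -0.23 e. On the dipole's methylene end, the two transition states show C2 with a charge of -0.16 e at the transition state of the dimethylcarbamoyl member and C2 with a charge of -0.18 e at the transition state of the isopropoxy member.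

The step ends at the products `CN(C)C(=O)[C@@H]1CN2CCC(=O)N2C1` and `CC(C)O[C@H]1CN2CCC(=O)N2C1`. The reaction energy in electronic energy between the separate, relaxed molecules of the two sides at ωB97M-V/def2-TZVP//B3LYP-D3(BJ)/def2-SVP in the gas phase for the dimethylcarbamoyl member, -45.2 kcal/mol, is lower than that for the isopropoxy member, -40.4 kcal/mol.

Which charge at the transition state goes along with the barrier in this pair?

In this pair the lower barrier in electronic energy above the separated molecules at ωB97M-V/def2-TZVP//B3LYP-D3(BJ)/def2-SVP in the gas phase goes with the less negative charge on C3 at the transition state.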